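`CC(=O)[C:3]#[N+:1][O-:5].C/[N:2]=[CH:8]/CC(F)(F)F`

The bonds to make are C3-N2 and O5-C8, and the drawing to read them from is `CC(=O)[C:3]#[N+:1][O-:5].C/[N:2]=[CH:8]/CC(F)(F)F>>CC(=O)[C:3]1=[N:1][O:5][C@@H:8](CC(F)(F)F)[N:2]1C`. The step drawn here, read from left to right, is a 1,3-dipolar cycloaddition of a nitrile oxide to an imine. In the nitrile oxide, C3 carries an acetyl group and is triple-bonded to N1; N1 has a formal plus charge and carries O5, which has a formal minus charge. In the imine, N2 carries a methyl group and is double-bonded to C8, and C8 carries one hydrogen and a methylene carbon that bears a trifluoromethyl group. The product side is one molecule with a five-membered ring, running C3, N1, O5, C8, N2 and back to C3. C3-N2 and O5-C8 are the new bonds that close this ring. C3-N1, triple on the left, is a double bond in the product, and N2-C8 drops to a single bond. Every atom of both molecules ends up in the product. The formal charges on N1 and O5 are absent from the product. N2 has three carbon neighbours: C3, C8 and its methyl carbon. C8 has four different neighbours, O5, N2, a hydrogen and the methylene carbon, and is drawn as a stereocentre of one configuration. A reaction energy is the difference between the separate, relaxed molecules of the two sides; the comparison is of electronic energies in the gas phase; one set of geometries, optimised at B3LYP-D3(BJ)/def2-SVP, serves both levels. From B3LYP-D3(BJ)/def2-SVP to B3LYP-D3(BJ)/def2-TZVP this step's reaction energy goes from -43.8 kcal/mol to -36.9 kcal/mol; that is a shift of +6.9 kcal/mol. Among the 74 steps counted for this class, the same change of level shifts the reaction energy by +5.4 kcal/mol in the median, by +4.2 kcal/mol to +6.8 kcal/mol in eight of ten; this step is among those counted and lies over that span. Given a further step of the class, the estimate of the reaction energy at B3LYP-D3(BJ)/def2-TZVP is the value at B3LYP-D3(BJ)/def2-SVP plus 5.4 kcal/mol, with a margin of 1.4 kcal/mol, as far as that span reaches from the median; what the margin covers is the shift's spread among the counted steps, not the error of either level. This step by the rule: -43.8 kcal/mol plus 5.4 kcal/mol comes to -38.4 kcal/mol, where B3LYP-D3(BJ)/def2-TZVP gives -36.9 kcal/mol, 1.5 kcal/mol away, outside the margin. On the same geometries the more reliable ωB97M-V/def2-TZVP gives this step a reaction energy of -47.8 kcal/mol.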